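Student: What happens, bond by bond, when these two molecules react in `CC(=O)[N-:5][N+:6](C)=[CH2:3].c1coc([C:8]#[CH:7])n1>>CC(=O)[N:5]1[N:6](C)[CH2:3][CH:7]=[C:8]1c1ncco1`?

Tutor: Take the bonds that have to be made. C3-C7 forms between C3, the methylene end of `[CH2:3]=[N+:6](C)[N-:5]C(C)=O`, and C7, the alkyne carbon that carries the hydrogen in `[CH:7]#[C:8]c1ncco1`. N5-C8 forms between N5, the anionic nitrogen with the acetyl group, and C8, the alkyne carbon that carries the oxazole ring. The alkyne is attached to that ring at the ring carbon that lies between its oxygen and its nitrogen. C3-N6 drops to a single bond: in the drawing of the left-hand molecule C3 and N6 share a double bond, and N6, the cationic nitrogen, also bears a methyl group. C7-C8 is drawn triple on the left and double on the right. N5 and N6 stay joined to each other throughout. The product, `CC(=O)[N:5]1[C:8](c2ncco2)=[CH:7][CH2:3][N:6]1C`, holds a five-membered ring with two neighbouring nitrogens. In it C8 is bonded to N5, C7 and the oxazole ring, and C3 stands between N6 and C7.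

The step drawn here, read from left to right, is a 1,3-dipolar cycloaddition of an azomethine imine to an alkyne.

Before we follow the path, a word on the numbers: unless something else is named, an energy here is an electronic energy at B3LYP-D3(BJ)/def2-SVP in the gas phase and a barrier is counted from the complex of the two partners. Also, charges are IAO charges and bond orders are Wiberg bond orders in the IAO basis.

Now keep your eye on the pairs C3 and C7, N5 and C8. 1% into the stretch of the path in which the bonds change, the electronic energy at B3LYP-D3(BJ)/def2-SVP in the gas phase stands at 5.5 kcal/mol above the complex of the two partners; C3-C7 is 2.67 Å long (bond order 0.07), N5-C8 is 2.74 Å long (0.05).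

Where does the transition state lie? 26% of the stretch of the path in which the bonds change lies before the transition state. How high is it? The climb to it comes to a 9.5 kcal/mol barrier at B3LYP-D3(BJ)/def2-SVP in the gas phase, in electronic energy, above the complex of the two partners. A second calculation on the same geometry gives a 12.5 kcal/mol barrier at ωB97M-V/def2-TZVP//B3LYP-D3(BJ)/def2-SVP in the gas phase, in electronic energy, above the complex of the two partners.

Is this transition state early or late? Early or late is judged here by the bond orders: on average the two forming bonds have come 23% of their way at the transition state (early under 40%, late over 60%), which makes it early; the place on the way, in per cent of the stretch, is a second measure.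

Which has come further at the transition state, C3-C7 or N5-C8? C3-C7 is further along than N5-C8 at the transition state.

Do C3-C7 and N5-C8 change together or one after the other? Along the path N5-C8 lags behind C3-C7.

At what point of the path is each of these bonds half changed? C3-C7 is half changed at 35% of the stretch of the path in which the bonds change, and N5-C8 is half changed at 68% of that stretch. Along the path the bonds change in one stage.

Turn once more to the pairs C3 and C7, N5 and C8. 100% into the stretch of the path in which the bonds change, the electronic energy at B3LYP-D3(BJ)/def2-SVP in the gas phase stands at 42.6 kcal/mol below the complex of the two partners; C3-C7 is 1.52 Å long (bond order 1.00), N5-C8 is 1.53 Å long (0.97).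

From the point at 100% of that stretch the energy has 14.2 kcal/mol yet to fall to the minimum at the product end of the path. The step has a reaction energy of -56.8 kcal/mol at B3LYP-D3(BJ)/def2-SVP in the gas phase, in electronic energy, between the minima at the two ends of the path.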